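In the diene `[CH2:8]=[CH:3]/[CH:7]=[CH:9]/C` a methyl group sits on C9, while the other terminus, C8, is an unsubstituted methylene end. In the dienophile `O=C/[CH:6]=[CH:1]/Cl` the chlorine stands on C1 and the aldehyde group on C6. The product `C[C@H:9]1[CH:7]=[CH:3][CH2:8][C@H:6](C=O)[C@H:1]1Cl` is a six-membered ring in which the methyl-bearing carbon is joined to the chlorine-bearing one. Two bonds form, C8-C6 and C9-C1. Among the remaining reacting bonds, C3-C7 rises to a double bond, and C8-C3, C7-C9 and C6-C1 each drop to a single bond. At the saddle point the reacting atoms form a ring of six atoms, with the diene s-cis and the approach exo.

How high is the barrier of this step, and how does the answer depend on the kind of energy, the level and the medium in which it is quoted? A convention is needed before any value: what follows is electronic energy at ωB97M-V/def2-TZVP on geometries from B3LYP-D3(BJ)/def2-SVP in the gas phase wherever nothing else is named, with each barrier counted from the separated molecules. Under that convention the calculation finds a barrier in electronic energy above the separated molecules at ωB97M-V/def2-TZVP//B3LYP-D3(BJ)/def2-SVP in the gas phase that comes to 18.0 kcal/mol.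

The kind of energy comes next. With vibrational corrections the same saddle point has a barrier in electronic energy with zero-point energy above the separated molecules at ωB97M-V/def2-TZVP//B3LYP-D3(BJ)/def2-SVP in the gas phase that comes to 20.0 kcal/mol. The thermal step leads to a barrier in enthalpy above the separated molecules at ωB97M-V/def2-TZVP//B3LYP-D3(BJ)/def2-SVP in the gas phase that comes to 19.1 kcal/mol. The free-energy figure is a barrier in free energy (harmonic, 1 atm) above the separated molecules at ωB97M-V/def2-TZVP//B3LYP-D3(BJ)/def2-SVP in the gas phase that comes to 33.4 kcal/mol. As for the size of this step, going from electronic energy to free energy (harmonic, 1 atm) at B3LYP-D3(BJ)/def2-SVP in the gas phase raises the barrier, counted from the separated molecules, by 15.4 kcal/mol. A change of standard state gives a barrier in free energy (harmonic, 1 M) above the separated molecules at ωB97M-V/def2-TZVP//B3LYP-D3(BJ)/def2-SVP in the gas phase that comes to 31.5 kcal/mol.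

What do other levels give on the same geometries? Set side by side, the barrier in electronic energy above the separated molecules in the gas phase, always with the saddle point and the minima on both sides as optimised at B3LYP-D3(BJ)/def2-SVP, comes to 11.2 kcal/mol at B3LYP-D3(BJ)/def2-SVP, 22.4 kcal/mol at B3LYP/6-31G(d), 14.5 kcal/mol at M06-2X/6-311+G(d,p), 9.5 kcal/mol at PBE0-D3(BJ)/def2-SVP and 18.0 kcal/mol at ωB97M-V/def2-TZVP. Against the geometry's own level, in electronic energy in the gas phase, the change from B3LYP-D3(BJ)/def2-SVP to B3LYP/6-31G(d)//B3LYP-D3(BJ)/def2-SVP raises the barrier, counted from the separated molecules, by 11.2 kcal/mol. For the next functional, in electronic energy in the gas phase, the change from B3LYP-D3(BJ)/def2-SVP to M06-2X/6-311+G(d,p)//B3LYP-D3(BJ)/def2-SVP raises the barrier, counted from the separated molecules, by 3.3 kcal/mol. For the remaining one, in electronic energy in the gas phase, the change from B3LYP-D3(BJ)/def2-SVP to PBE0-D3(BJ)/def2-SVP//B3LYP-D3(BJ)/def2-SVP lowers the barrier, counted from the separated molecules, by 1.7 kcal/mol.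

The medium can also be changed. For the polar solvent, going from the gas phase to the SMD (solvation model based on density) continuum model of acetonitrile at B3LYP-D3(BJ)/def2-SVP, in electronic energy, raises the barrier, counted from the separated molecules, by 1.2 kcal/mol, and going from the gas phase to a conductor-like polarizable continuum model of acetonitrile at B3LYP-D3(BJ)/def2-SVP, in electronic energy, raises the barrier, counted from the separated molecules, by 1.2 kcal/mol. For the other solvent, going from the gas phase to the SMD (solvation model based on density) continuum model of toluene at B3LYP-D3(BJ)/def2-SVP, in electronic energy, moves the barrier, counted from the separated molecules, by 0.9 kcal/mol, which counts as about the same. With the second continuum model, going from the gas phase to a conductor-like polarizable continuum model of toluene at B3LYP-D3(BJ)/def2-SVP, in electronic energy, moves the barrier, counted from the separated molecules, by 0.6 kcal/mol, which counts as about the same.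

One variant of the free energy remains, the treatment of low modes after Grimme. In it the entropy of each vibration is placed between that of a harmonic oscillator and that of a free rotor, moving toward the rotor as the vibration becomes softer, while zero-point energy and enthalpy stay harmonic. Treated in this way, the step has a barrier in free energy (low modes after Grimme, 1 atm) above the separated molecules at ωB97M-V/def2-TZVP//B3LYP-D3(BJ)/def2-SVP in the gas phase that comes to 33.7 kcal/mol.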